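In `O=C(C(F)(F)F)[c:7]1[cH:8][cH:9][cH:1][c:10]([O:2][CH2:3][CH:12]=[CH2:5])[cH:11]1>>O=C(C(F)(F)F)[C:7]1=[CH:11][C:10](=[O:2])[C@@H:1]([CH2:5][CH:12]=[CH2:3])[CH:9]=[CH:8]1`, C1-C5 has to form and O2-C3 has to break. The chain on O2 runs through C3 and C12 to C5, and C1 is the ring carbon next to C10, the carbon that carries O2. On the right of the arrow, C1 carries a hydrogen and the allyl chain, and the trifluoroacetyl group stays on C7. Along the chain, C3-C12 rises to a double bond and C12-C5 drops to a single bond, and C10-O2 rises to a double bond. In the six-membered ring, C7-C11 and C9-C8 rise to double bonds, and C1-C9, C1-C10, C7-C8 and C10-C11 drop to single bonds. The step drawn here, read from left to right, is a Claisen-type [3,3]-sigmatropic rearrangement of an allyl vinyl or allyl aryl ether, sulfide or amine.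

How high is the barrier on the optimised structures? The saddle point and the minima on both sides were optimised at B3LYP-D3(BJ)/def2-SVP in the gas phase, and every other level here is a single point on those structures. At the saddle point, six of the labelled atoms make up a ring with the chair shape. Energies are given in electronic energy at B3LYP-D3(BJ)/def2-SVP in the gas phase and a barrier is counted from the reactant at its lowest located minimum, unless something else is named. The calculation places the step at a 35.8 kcal/mol barrier at B3LYP-D3(BJ)/def2-SVP in the gas phase, in electronic energy, above the reactant at its lowest located minimum. Between its two ends lies a 14.4 kcal/mol reaction energy at B3LYP-D3(BJ)/def2-SVP in the gas phase, in electronic energy, between the reactant and the product, each at its lowest located minimum.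

What remains of these numbers once the dispersion term is taken away? The single point on the same structures carries a 38.7 kcal/mol barrier at B3LYP/def2-SVP//B3LYP-D3(BJ)/def2-SVP in the gas phase, in electronic energy, above the reactant at its lowest located minimum. Beside it stands a 15.4 kcal/mol reaction energy at B3LYP/def2-SVP//B3LYP-D3(BJ)/def2-SVP in the gas phase, in electronic energy, between the reactant and the product, each at its lowest located minimum. At B3LYP-D3(BJ)/def2-SVP, in electronic energy, the D3(BJ) dispersion term lowers the barrier, counted from the reactant at its lowest located minimum, by 2.9 kcal/mol.

Two further levels share one functional and differ in basis set. What does each of them give? The first comes to a 42.8 kcal/mol barrier at M06-2X/6-31G(d)//B3LYP-D3(BJ)/def2-SVP in the gas phase, in electronic energy, above the reactant at its lowest located minimum. For the two ends of the step it has a 15.4 kcal/mol reaction energy at M06-2X/6-31G(d)//B3LYP-D3(BJ)/def2-SVP in the gas phase, in electronic energy, between the reactant and the product, each at its lowest located minimum. Set against B3LYP-D3(BJ)/def2-SVP, M06-2X/6-31G(d)//B3LYP-D3(BJ)/def2-SVP raises the barrier, counted from the reactant at its lowest located minimum, by 7.0 kcal/mol; both barriers are in electronic energy in the gas phase. With the second basis set comes a 40.9 kcal/mol barrier at M06-2X/6-311+G(d,p)//B3LYP-D3(BJ)/def2-SVP in the gas phase, in electronic energy, above the reactant at its lowest located minimum. Alongside it stands a 13.8 kcal/mol reaction energy at M06-2X/6-311+G(d,p)//B3LYP-D3(BJ)/def2-SVP in the gas phase, in electronic energy, between the reactant and the product, each at its lowest located minimum. Set against B3LYP-D3(BJ)/def2-SVP, M06-2X/6-311+G(d,p)//B3LYP-D3(BJ)/def2-SVP raises the barrier, counted from the reactant at its lowest located minimum, by 5.1 kcal/mol; both barriers are in electronic energy in the gas phase.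

Two levels remain, each with a functional and a basis set of its own. What do they give for this saddle point? One of them yields a 39.9 kcal/mol barrier at ωB97X-D/6-311+G(d,p)//B3LYP-D3(BJ)/def2-SVP in the gas phase, in electronic energy, above the reactant at its lowest located minimum. Its figure for the two ends is a 10.7 kcal/mol reaction energy at ωB97X-D/6-311+G(d,p)//B3LYP-D3(BJ)/def2-SVP in the gas phase, in electronic energy, between the reactant and the product, each at its lowest located minimum. Set against B3LYP-D3(BJ)/def2-SVP, ωB97X-D/6-311+G(d,p)//B3LYP-D3(BJ)/def2-SVP raises the barrier, counted from the reactant at its lowest located minimum, by 4.1 kcal/mol; both barriers are in electronic energy in the gas phase. The other yields a 36.7 kcal/mol barrier at PBE0-D3(BJ)/def2-TZVP//B3LYP-D3(BJ)/def2-SVP in the gas phase, in electronic energy, above the reactant at its lowest located minimum. For the ends it has a 13.5 kcal/mol reaction energy at PBE0-D3(BJ)/def2-TZVP//B3LYP-D3(BJ)/def2-SVP in the gas phase, in electronic energy, between the reactant and the product, each at its lowest located minimum. Set against B3LYP-D3(BJ)/def2-SVP, PBE0-D3(BJ)/def2-TZVP//B3LYP-D3(BJ)/def2-SVP moves the barrier, counted from the reactant at its lowest located minimum, by 0.9 kcal/mol: the two values count as about the same; both barriers are in electronic energy in the gas phase.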